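`[CH2:7]=[O+:2][O-:9].CC(C)(C)OC(=O)[CH:1]=[CH2:6]>>CC(C)(C)OC(=O)[C@H:1]1[O:9][O:2][CH2:7][CH2:6]1`

`[CH2:7]=[O+:2][O-:9].c1cc([CH:1]=[CH2:6])ccn1>>c1cc([C@H:1]2[O:9][O:2][CH2:7][CH2:6]2)ccn1`

Taken from left to right as drawn, the one reaction is a 1,3-dipolar cycloaddition of a carbonyl oxide to an alkene and so is the other.

One change separates the two drawings: the tert-butoxycarbonyl member has a tert-butoxycarbonyl group on C1, and the 4-pyridyl member has a 4-pyridyl group there. Left-hand side, in both: two molecules. One is the carbonyl oxide, with C7 double-bonded to O2, the formal positive charge on O2 and the formal negative charge on O9. The other is an alkene with C1 double-bonded to C6. Right-hand side, in both: one molecule, built around a five-membered ring of C1, O9, O2, C7 and C6, with the formal charges gone. Note for both members at once: C7-C6 forms and O9-C1 forms. C7-O2 drops to a single bond, and C6-C1 drops to a single bond. The changed group sits directly on C1, an atom whose bonds change. On the left that atom is an alkene carbon; on the right it is a ring carbon bonded to O9 and C6. The tert-butoxycarbonyl group is attached through its carbonyl carbon, the 4-pyridyl group through the ring carbon across from the pyridine nitrogen.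

Neither the kind of energy nor the medium changes: each number is an electronic reaction energy in the gas phase; reaction energies are ranked with their signs, the more negative being the lower, and not ranked at 1.0 kcal/mol or less apart; at neither level is a structure relaxed again: reactants and products stand as optimised at B3LYP-D3(BJ)/def2-SVP; either member's reaction energy is a difference between the separate, relaxed molecules of the two sides: right-hand side less left-hand side. The tert-butoxycarbonyl member's reaction energy at M06-2X/def2-TZVP amounts to -69.1 kcal/mol, the 4-pyridyl member's to -70.4 kcal/mol, so that the 4-pyridyl member lies 1.3 kcal/mol lower. Taken at ωB97M-V/def2-TZVP, the reaction energy is -69.1 kcal/mol in the tert-butoxycarbonyl member's case and -70.4 kcal/mol in the 4-pyridyl member's; the difference comes to 1.3 kcal/mol, and the lower value belongs to the 4-pyridyl member. The difference, the 4-pyridyl member's reaction energy less the tert-butoxycarbonyl member's, is what a formal exchange would cost or give: the 4-pyridyl member's reaction forwards together with the tert-butoxycarbonyl member's backwards. From M06-2X/def2-TZVP to ωB97M-V/def2-TZVP, 0.0 kcal/mol is the shift of the tert-butoxycarbonyl member's reaction energy and 0.0 kcal/mol that of the 4-pyridyl member's; the difference is -1.3 kcal/mol both times: unchanged to the tenth. For 196 pairs from 175 reactions of the class, this change of level shifts a reaction energy by 0.3 kcal/mol and the difference within a pair by 0.3 kcal/mol, median sizes; in eight pairs out of ten the difference changes by at most 0.5 kcal/mol; ranking is possible at M06-2X/def2-TZVP for 128 pairs: at ωB97M-V/def2-TZVP the ranking comes out the same in 121, opposite in none, too close to call in 7; that count includes this pair. Given a further pair from this class, carry the difference at M06-2X/def2-TZVP over unchanged; eight times out of ten the difference at ωB97M-V/def2-TZVP lies within 0.5 kcal/mol of that; in 121 of the 128 ranked pairs the lower member stays the same; in this class one reaction energy alone shifts no more than a difference changes: 0.3 kcal/mol against 0.3 kcal/mol in the median; the 0.5 kcal/mol reflects how the differences scatter, not how accurate either level is. In this pair the difference is the same to the tenth at both settings, within the rule's 0.5 kcal/mol; and the 4-pyridyl member keeps the lower reaction energy from M06-2X/def2-TZVP to ωB97M-V/def2-TZVP.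

How often such an estimate holds was counted on some computed cases of the class; for further cases it may hold less often.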